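Two reactions as drawn, the methoxycarbonyl member and then the cyclopropyl member: `C=CC[N+:2](=[CH2:7])[O-:9].COC(=O)[CH:8]=[CH2:4]>>C=CC[N:2]1[CH2:7][CH2:4][C@@H:8](C(=O)OC)[O:9]1` and `C=CC[N+:2](=[CH2:7])[O-:9].C1CC1[CH:8]=[CH2:4]>>C=CC[N:2]1[CH2:7][CH2:4][C@H:8](C2CC2)[O:9]1`. Taken from left to right as drawn, the one reaction is a 1,3-dipolar cycloaddition of a nitrone to an alkene and so is the other.

Both reactions start from the same nitrone on the left-hand side: N2 carries an allyl group and a positive formal charge, has a double bond to the methylene carbon C7, and has a single bond to O9, which carries a negative formal charge. Its partner on that side is in each case an alkene with a double bond between the methylene carbon C4 and C8. The right-hand side of each reaction is one neutral molecule with a ring of five atoms, in the sequence N2, C7, C4, C8, O9. It has two bonds that the left-hand side has not: C7-C4 and O9-C8. C7-N2 drops to a single bond, and C4-C8 drops to a single bond; the formal charges on N2 and O9 are gone. The one group that is changed sits on C8, an alkene carbon on the left-hand side and the ring carbon bonded to O9 on the right-hand side: on each side, it stands on an atom whose bonds change. In the methoxycarbonyl member it is attached to C8 through its carbonyl carbon; in the cyclopropyl member, through a carbon of its three-membered ring.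

Right-hand side less left-hand side, taken between the separate, relaxed molecules of the two sides: that is either member's reaction energy; the four numbers rest on the structures optimised at B3LYP-D3(BJ)/def2-SVP; neither the kind of energy nor the medium changes: each number is an electronic reaction energy in the gas phase; reaction energies are ranked with their signs, the more negative being the lower, and not ranked at 1.0 kcal/mol or less apart. At M06-2X/def2-TZVP the methoxycarbonyl member shows a reaction energy of -32.6 kcal/mol, the cyclopropyl member one of -34.9 kcal/mol; the cyclopropyl member's reaction energy is the lower of the two, by 2.3 kcal/mol. The reaction energies at ωB97M-V/def2-TZVP are -33.7 kcal/mol (the methoxycarbonyl member) and -36.3 kcal/mol (the cyclopropyl member): the cyclopropyl member is lower in reaction energy by 2.6 kcal/mol. The difference, the cyclopropyl member's reaction energy less the methoxycarbonyl member's, is what a formal exchange would cost or give: the cyclopropyl member's reaction forwards together with the methoxycarbonyl member's backwards. From M06-2X/def2-TZVP to ωB97M-V/def2-TZVP, -1.1 kcal/mol is the shift of the methoxycarbonyl member's reaction energy and -1.4 kcal/mol that of the cyclopropyl member's; the difference between the two changes by 0.3 kcal/mol, from -2.3 kcal/mol to -2.6 kcal/mol. Within the class (278 counted pairs from 342 reactions), the median sizes are 1.5 kcal/mol for the shift of a reaction energy and 0.4 kcal/mol for the change of a difference; in eight pairs out of ten the change stays at 0.6 kcal/mol or less; of 182 pairs with a lower member at M06-2X/def2-TZVP, that member is still the lower at ωB97M-V/def2-TZVP in 168, the other one in none, and the call is too close in 14; that count includes this pair. For a pair of the class that was not counted, the difference at ωB97M-V/def2-TZVP can be put equal to the one at M06-2X/def2-TZVP, a rule that is off by 0.6 kcal/mol or less eight times out of ten; the ranking is kept in 168 of 182 ranked pairs; single reaction energies are shifted at least twice as much, 1.5 kcal/mol against 0.4 kcal/mol in the median; the 0.6 kcal/mol reflects how the differences scatter, not how accurate either level is. Held against that rule, this pair's difference changes by 0.3 kcal/mol, within the rule's 0.6 kcal/mol; at M06-2X/def2-TZVP as at ωB97M-V/def2-TZVP, the lower reaction energy belongs to the cyclopropyl member.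

How often such an estimate holds was counted on some computed cases of the class; for further cases it may hold less often.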